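`C[C@H:8]1[C:9](=[O:4])[CH2:1][CH:2]=[C:6]1Br>>C/[CH:8]=[C:6](\Br)[CH:2]=[CH2:1].[C-:9]#[O+:4]`

`C[C@H:8]1[C:9](=[O:4])[CH2:1][CH:2]=[C:6]1c1ccc(Cl)cc1>>C/[CH:8]=[C:6](\c1ccc(Cl)cc1)[CH:2]=[CH2:1].[C-:9]#[O+:4]`

The two reactions drawn here belong to one class: read from left to right, each is a cheletropic loss of carbon monoxide from a cyclic ketone to a diene.

Same in both, starting with the ring: each reactant is a five-membered cyclic ketone with one carbon-carbon double bond in the ring and a methyl group on a ring carbon. The labels run identically in the two drawings. C9 is the carbonyl carbon, double-bonded to O4 and flanked by C8 and C1. C8 carries the methyl group, C1 is a methylene, and C2 and C6 share the ring double bond. C6 closes the ring to C8.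

In both, two bonds break, C8-C9 and C1-C9, and no bond forms. C9 leaves with O4 as carbon monoxide, and C9-O4 rises to a triple bond. The remaining ring atoms open into a chain: C8-C6 rises to a double bond, C6-C2 drops to a single bond, and C2-C1 rises to a double bond.

Now the one change, the group on C6. The bromo member has a bromine atom there. The 4-chlorophenyl member has a benzene ring joined through one carbon, with chlorine para to that carbon. C6 is bonded directly to C8, which makes the group's position next to an atom whose bond to C9 breaks.

Each member gives carbon monoxide and a diene with the chain C1, C2, C6, C8, the methyl group on C8 and the member's own group on C6.

Gaps of 1.0 kcal/mol or less are left uncalled; all barriers here come from one level, B3LYP-D3(BJ)/def2-SVP, in the gas phase; both members' barriers are counted from the reactant at its lowest located minimum; no structure is optimised anew for the other kind of energy: geometries and harmonic frequencies are those of B3LYP-D3(BJ)/def2-SVP; the free energies are for 298.15 K, each molecule taken as an ideal gas at 1 atm.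

The bromo member's barrier stands at 51.8 kcal/mol and the 4-chlorophenyl member's at 53.6 kcal/mol in electronic energy; the gap is 1.8 kcal/mol, and the lower barrier is the bromo member's.

In free energy one finds a barrier of 48.6 kcal/mol for the bromo member and of 50.6 kcal/mol for the 4-chlorophenyl member; between the two lies a gap of 2.0 kcal/mol, the bromo member being the lower.

With the change of the kind of energy the bromo member's barrier moves by -3.2 kcal/mol and the 4-chlorophenyl member's by -3.0 kcal/mol; taken as the 4-chlorophenyl member's barrier less the bromo member's, the gap is +1.8 kcal/mol in electronic energy and +2.0 kcal/mol in free energy, a move of 0.2 kcal/mol.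

Across 320 counted pairs of 264 reactions in this class, a gap moves by 0.3 kcal/mol in the median where a barrier moves by 3.0 kcal/mol (sizes alone), and by 0.8 kcal/mol or less in eight pairs of ten; 131 of the pairs have a gap that is called in electronic energy: in free energy the order is kept in 111 of these, turned round in none and too close to call in 20; the count takes in this pair too.

Where a further pair of the class comes in, the gap in electronic energy carries over to free energy as it is, within 0.8 kcal/mol in eight cases of ten; against a gap's 0.3 kcal/mol, a barrier's own median move is 3.0 kcal/mol: twice as much or more; what is counted is what the change of the kind of energy does to a pair's gap, not the error of the harmonic treatment.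

For this pair the gap's move is 0.2 kcal/mol: within the 0.8 kcal/mol that covers eight cases of ten; the order of the two holds, with the bromo member the lower in electronic energy as in free energy.

How often such an estimate holds was counted on some computed cases of the class; for further cases it may hold less often.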